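In `C/[CH:1]=[N+:7](/C)[O-:5].[CH:9]#[CH:8]>>C[C@@H:1]1[N:7](C)[O:5][CH:8]=[CH:9]1`, which bonds have to be made and which given up, between which labelled atoms?

As drawn, from left to right, this step is a 1,3-dipolar cycloaddition of a nitrone to an alkyne.

The answer starts with C1-C9 and O5-C8, the two new bonds. On the left stand two molecules. The nitrone has C1 doubly bonded to N7; C1 carries a methyl group and a hydrogen, N7 carries a methyl group and the formal positive charge, and O5, bonded to N7, carries the formal negative charge. The alkyne is acetylene, with one hydrogen on each of C8 and C9 across their triple bond. On the right stands one molecule, a neutral five-membered ring running C1, N7, O5, C8, C9. No connection between atoms is lost outright: C1-N7 drops to a single bond, and C9-C8, triple on the left, is a double bond on the right. C1 has four different neighbours in the ring product, its hydrogen, its methyl group, N7 and C9, and the drawing fixes its configuration.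

One set of geometries, optimised at B3LYP-D3(BJ)/def2-SVP, serves both levels; electronic energies in the gas phase are used throughout; reaction energies are differences between the separate, relaxed molecules of the two sides.

This step's reaction energy reads -47.1 kcal/mol at M06-2X/def2-TZVP and -49.1 kcal/mol at ωB97M-V/def2-TZVP, a shift of -2.0 kcal/mol.

Over 416 counted steps of this class, the shift has its median at -2.8 kcal/mol; -3.7 kcal/mol to -1.9 kcal/mol holds eight of ten; this step is among those counted and lies inside that span.

With a further step of this class in hand, the reaction energy at ωB97M-V/def2-TZVP is estimated as the one at M06-2X/def2-TZVP less 2.8 kcal/mol, with a margin of 0.9 kcal/mol (how far that span reaches from its median); what the margin covers is the shift's spread among the counted steps, not the error of either level.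

This step by the rule: -47.1 kcal/mol less 2.8 kcal/mol comes to -49.9 kcal/mol; the value computed at ωB97M-V/def2-TZVP is -49.1 kcal/mol, a gap of 0.8 kcal/mol, inside the margin.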